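The step is drawn as `C[B:6](C)[C@H:4]1[CH:5]=[CH:7][C:3](c2ccc(C#N)cc2)=[CH:8]1>>C[B:6](C)[C@@H:5]1[CH:4]=[CH:8][C:3](c2ccc(C#N)cc2)=[CH:7]1`. On the left, the boron atom B6 carries two methyl groups and sits on C4, a ring carbon that also bears one hydrogen. The neighbours of C4 in the five-membered ring are C5 and C8, and each of them is doubly bonded to another ring carbon: C5 to C7, and C8 to C3. C5, C7 and C8 each carry one hydrogen. C3 carries a phenyl ring with a cyano group at its para position, and C3 is bonded to neither C4 nor C5. Reading across the arrow, B6-C4 breaks and B6-C5 forms. C5-C7 drops to a single bond, C3-C8 drops to a single bond, C4-C8 rises to a double bond, and C7-C3 rises to a double bond. The aryl group stays on C3 throughout.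

The step drawn here, read from left to right, is a [1,5]-sigmatropic shift of a boryl group around a cyclopentadiene ring. The two sides of this step are mirror images of one molecule, which a drawing without stereo marks does not show: the step is degenerate.

The saddle point and the minima on both sides were optimised at B3LYP-D3(BJ)/def2-SVP, in the gas phase; each other level discussed here is a single point on those geometries. How high does the saddle point stand above the reactant at the level of the optimisation? What does each single-point level give for the same geometries, and by how much does its barrier differ?

Barriers are counted from the reactant at its lowest located minimum; unless something else is named they are given in electronic energy, in the gas phase, at B3LYP-D3(BJ)/def2-SVP. For the step at hand, the calculation gives a barrier of 4.5 kcal/mol in electronic energy above the reactant at its lowest located minimum at B3LYP-D3(BJ)/def2-SVP in the gas phase. Across the arrow it has a 0.0 kcal/mol reaction energy in electronic energy between the separate, relaxed molecules of the two sides at B3LYP-D3(BJ)/def2-SVP in the gas phase.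

The first single-point level to take up keeps the basis set of the optimisation. Its result for the saddle point is a barrier of 4.8 kcal/mol in electronic energy above the reactant at its lowest located minimum at B3LYP/def2-SVP//B3LYP-D3(BJ)/def2-SVP in the gas phase. For the two sides of the step, the same single points yield a 0.0 kcal/mol reaction energy in electronic energy between the separate, relaxed molecules of the two sides at B3LYP/def2-SVP//B3LYP-D3(BJ)/def2-SVP in the gas phase. Set against B3LYP-D3(BJ)/def2-SVP, B3LYP/def2-SVP//B3LYP-D3(BJ)/def2-SVP moves the barrier, counted from the reactant at its lowest located minimum, by 0.3 kcal/mol, which counts as about the same, both in electronic energy in the gas phase.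

The remaining level has a different basis set. On the saddle point it yields a barrier of 5.0 kcal/mol in electronic energy above the reactant at its lowest located minimum at B3LYP/6-31G(d)//B3LYP-D3(BJ)/def2-SVP in the gas phase. For the two sides, it comes to a 0.0 kcal/mol reaction energy in electronic energy between the separate, relaxed molecules of the two sides at B3LYP/6-31G(d)//B3LYP-D3(BJ)/def2-SVP in the gas phase. Set against B3LYP-D3(BJ)/def2-SVP, B3LYP/6-31G(d)//B3LYP-D3(BJ)/def2-SVP moves the barrier, counted from the reactant at its lowest located minimum, by 0.5 kcal/mol, which counts as about the same, both in electronic energy in the gas phase.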